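`[H]/N=N/[C:7](O)=[O:1].C[O:9][CH2:4]C`

Which bonds have to be made and broken between C7, O1, C4 and O9? Start from the reaction as drawn: `[H]/N=N/[C:7](O)=[O:1].C[O:9][CH2:4]C>>[H]/N=N/[C:7](O)([O:1][CH2:4]C)[O:9]C`. The class of this step gathers steps that start from two molecules, drawn from a public data set and recomputed alike, in each of which, as here, two carbon-oxygen bonds form, a carbon-oxygen bond breaks and a carbon-oxygen double bond becomes a single bond. In the steps of one class the same bonds change and the same ones share an atom; the members have at most 10 non-hydrogen atoms.

Take the two molecules in turn. The left one is a carboxylic acid: its carbon C7 carries a hydroxyl group, the double bond to O1 and a diazenyl group, which is a nitrogen-nitrogen double bond ending in a hydrogen atom. The right one is ethyl methyl ether, in which O9 bears a methyl group and the methylene carbon C4 of an ethyl group. What happens to the labelled atoms? C4-O9 breaks, and O9, with its methyl group, attaches to the acid carbon: O9-C7 forms. C4, with the rest of its ethyl group, attaches to the carbonyl oxygen: C4-O1 forms, and C7-O1 drops to a single bond. What shape do the reacting atoms take at the saddle point? C7, O1, C4 and O9 form a ring of four atoms. And what is new in the product? Beside its diazenyl group and its hydroxyl group, C7 now bears an ethoxy group through O1 and a methoxy group through O9.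

Both barriers are electronic energies in the gas phase, counted from the separated molecules, on geometries from B3LYP-D3(BJ)/def2-SVP. This step's barrier reads 63.3 kcal/mol at B3LYP-D3(BJ)/def2-SVP and 66.4 kcal/mol at ωB97M-V/def2-TZVP, a move by +3.1 kcal/mol. In its class, 102 steps computed alike, the same change comes to +2.9 kcal/mol in the median and to between +1.4 kcal/mol and +4.6 kcal/mol in eight of ten: this step lies inside that span. What carries over to a next step computed alike is the barrier at B3LYP-D3(BJ)/def2-SVP plus the class's median, with an allowance of 1.7 kcal/mol, as an estimate of the barrier at ωB97M-V/def2-TZVP: in the class itself that held for eight of ten or more of the steps. Taken as it is, this step's barrier at B3LYP-D3(BJ)/def2-SVP misses the one at ωB97M-V/def2-TZVP by 3.1 kcal/mol; with the median added the sum reads 66.2 kcal/mol and misses by 0.2 kcal/mol: within the allowance. The 102 steps counted include this step.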